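The groups on the reacting atoms are quickly read off `CC(=O)OC[C:1](=[CH2:9])[CH-:2][N+:3](C)=[CH2:8]>>CC(=O)OC[C:1]1=[CH:2][N:3](C)[CH2:8][CH2:9]1`: C1 carries an acetoxymethyl group, whose ester oxygen stands one carbon away from the reacting atoms, N3 carries a methyl group, C2 carries a single hydrogen, and C8 and C9 are plain methylene ends.

The step drawn here, read from left to right, is a 1,5-electrocyclisation of a C-vinyl azomethine ylide.

The left-hand molecule is an open chain of five reacting atoms, in the order C9, C1, C2, N3, C8, and it bears two formal charges: plus on N3 and minus on C2. Its two double bonds are C1-C9 and N3-C8, one at each end of that chain. The right-hand molecule is a neutral five-membered ring containing one nitrogen, N3, with the acetoxymethyl group on a ring carbon of its one double bond. The ring closes between the two methylene ends: C8-C9 forms, and it is the one new bond in the drawing. No bond is lost outright. C1-C9 drops to a single bond, and N3-C8 drops to a single bond. C2-C1 rises to a double bond. Both formal charges are gone on the product side, with N3 now a neutral ring nitrogen and C2 a neutral ring carbon.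

For both reaction energies the reactant side's energy is taken off the product side's: a difference between the reactant and the product, each at its lowest located minimum; in this class one molecule becomes another; everything here is at B3LYP-D3(BJ)/def2-SVP in the gas phase, the geometries and harmonic frequencies too. The electronic reaction energy of this step, -39.1 kcal/mol, becomes -37.4 kcal/mol with zero-point energy: the correction amounts to +1.7 kcal/mol. Every vibration keeps some energy even at absolute zero, its zero-point energy; no molecule is gained or lost here, so the correction reflects stiffer or softer vibrations, not more or fewer of them. Across all classes, over 14,077 computed steps in which one molecule becomes another (none larger than 26 non-hydrogen atoms), the correction has a median of 0.0 kcal/mol, and four in five lie between -0.9 kcal/mol and +1.8 kcal/mol; where no class is known, nothing is added to the electronic reaction energy; keep a margin of 1.8 kcal/mol. Counting this class alone, 124 steps give a median correction of +2.1 kcal/mol, four in five between +1.8 kcal/mol and +2.5 kcal/mol; this step's own correction lies under that range. The finer rule puts the reaction energy with zero-point energy of a further step of the class at its electronic reaction energy plus 2.1 kcal/mol, margin 0.4 kcal/mol, that range's farthest reach from its median; the margins told here describe the correction's spread, not the reaction energy's accuracy. Here the rule by the count of molecules leaves -39.1 kcal/mol as it stands, and the calculation gives -37.4 kcal/mol: a gap of 1.7 kcal/mol, inside that rule's margin of 1.8 kcal/mol. By the class's rule the estimate is -39.1 kcal/mol plus 2.1 kcal/mol, or -37.0 kcal/mol: a gap of 0.4 kcal/mol to the computed -37.4 kcal/mol, inside that rule's margin of 0.4 kcal/mol; the nearer estimate is the class's; a step beyond the end of the class's range that lies nearer the median can still lie inside the class's margin, which is that range's longer side.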